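I begin with the frontier orbitals of the two molecules. Partner A is `[O-:3][N+:1]1=[CH:6]CCC1`, which bears N1, O3 and C6, and partner B is `CC[N:8]=[C:7]=[S:2]`, which bears S2, C7 and N8. Here the level is ωB97M-V/def2-TZVP//B3LYP-D3(BJ)/def2-SVP in the gas phase, energies are told in electronic energy and a barrier is measured from the separated molecules, save where something else is named. For partner A, I note the HOMO of partner A at -5.8 eV at B3LYP-D3(BJ)/def2-SVP and the LUMO of partner A at -0.4 eV at B3LYP-D3(BJ)/def2-SVP. For partner B, I note the HOMO of partner B at -6.5 eV at B3LYP-D3(BJ)/def2-SVP and the LUMO of partner B at -0.1 eV at B3LYP-D3(BJ)/def2-SVP. Two pairings are open here, each HOMO with the other partner's LUMO. Which gap is the narrower one? The gap from the HOMO of partner B to the LUMO of partner A at B3LYP-D3(BJ)/def2-SVP, 6.1 eV, is larger than the gap from the HOMO of partner A to the LUMO of partner B at B3LYP-D3(BJ)/def2-SVP, 5.7 eV. I keep that in hand and turn to the structures.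

The step as drawn is `C1C[N+:1]([O-:3])=[CH:6]C1.CC[N:8]=[C:7]=[S:2]>>CC/[N:8]=[C:7]1/[C@@H:6]2CCC[N:1]2[O:3][S:2]1`. The step drawn here, read from left to right, is a 1,3-dipolar cycloaddition of a nitrone to an isothiocyanate. This way round at the carbon-sulfur double bond is one of several ways in which these two partners could add: at either double bond of the isothiocyanate group, and either way round at each; calculation alone does not settle which way such partners take in an experiment.

Now I read the drawing. Partner A is a five-membered ring. N1 carries a formal positive charge, O3 carries a formal negative charge, and N1 has a double bond to C6. C6 bears one hydrogen and a ring methylene group. In partner B, an ethyl group sits on N8, and C7 stands between N8 and S2. Two bonds form: C6-C7 and O3-S2. C6-N1 drops to a single bond. C7-S2 drops to a single bond too. The product carries two fused five-membered rings.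

My questions are settled now. Do both new bonds arise in one stage, or does an intermediate lie between them? Which has come further at the saddle point? How high is the climb?

The path runs in one stage. The saddle point has a single imaginary frequency of 382i cm-1. What moves in that mode? C6-C7 makes up 96% of the stretching of the two forming bonds in the imaginary mode. Next, the geometry. The structure shows C6-C7 at 1.96 Å and O3-S2 at 2.60 Å at the transition state. For comparison, the path closes with a C6-C7 distance of 1.55 Å at the product end of the path and an O3-S2 distance of 1.82 Å.

I need bond orders for the next question. Bond orders are Wiberg bond orders in the IAO basis and charges are IAO charges, at B3LYP-D3(BJ)/def2-SVP. How far has each new bond come? The bond order of C6-C7 at the transition state, 0.49, is larger than that of O3-S2, 0.23. In terms of progress, C6-C7 stands at 52% of its change in bond order at the transition state, and O3-S2 stands at 29% of its change in bond order. Along the path O3-S2 lags behind C6-C7. And the two double bonds of the drawing? I read C6-N1 with a bond order of 1.23 at the transition state and C7-S2 with a bond order of 1.53. Where does this point lie between the two ends? The transition state is central.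

What happens to the charge at the atoms that meet? At O3 I find O3 with a charge of -0.51 e at the reactant end of the path and then O3 with a charge of -0.33 e at the transition state. At C7 I find C7 with a charge of 0.06 e at the reactant end of the path and then C7 with a charge of -0.01 e at the transition state.

Now the climb. The calculation gives an 18.7 kcal/mol barrier above the separated molecules, in electronic energy at ωB97M-V/def2-TZVP//B3LYP-D3(BJ)/def2-SVP in the gas phase. Where does the step end? It closes with a reaction energy that comes to -3.4 kcal/mol between the separate, relaxed molecules of the two sides, in electronic energy at ωB97M-V/def2-TZVP//B3LYP-D3(BJ)/def2-SVP in the gas phase.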